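The exam question asks how the step `C[C:5](C)([CH2:9]C#N)[N+:1](C)(C)[O-:2]>>C[C:5](C)=[CH:9]C#N.C[N:1](C)[OH:2]` runs from its reactant end to its product end. The step drawn here, read from left to right, is a Cope elimination.

At the reactant end of the path stands `C[C:5](C)([CH2:9]C#N)[N+:1](C)(C)[O-:2]`. N1 carries the positive formal charge and O2 the negative one, and these two atoms are bonded to each other. N1 also holds two methyl groups and C5. C5 holds two methyl groups of its own and C9. C9 bears the cyano group, another hydrogen and the named hydrogen H9. A chain of atoms therefore links H9 to O2: H9, C9, C5, N1, O2. Two molecules stand on the right of the arrow: `C[C:5](C)=[CH:9]C#N`, in which C9-C5 rises to a double bond, and `C[N:1](C)[OH:2]`, in which O2 carries the former H9. Neither of them bears a formal charge. Two bonds break, H9-C9 and C5-N1, and one forms, H9-O2.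

For the bonds, bond orders are Wiberg bond orders in the IAO basis and charges are IAO charges. For the energies, the level is B3LYP-D3(BJ)/def2-SVP in the gas phase, the energies are given in electronic energy and a barrier is counted from the minimum at the reactant end of the path, unless something else is named.

The path itself comes next, and the atom to follow along it is H9. Where does the transition state lie? The transition state lies at 34% of the stretch of the path in which the bonds change. The atoms to read there are H9, C9, O2, C5 and N1. 34% of the way along the stretch of the path in which the bonds change, the electronic energy at B3LYP-D3(BJ)/def2-SVP in the gas phase lies 10.9 kcal/mol above the minimum at the reactant end of the path; H9-O2 measures 1.24 Å (bond order 0.43), H9-C9 measures 1.37 Å (0.44), C5-N1 measures 1.94 Å (0.52). The climb to that point comes out as a barrier that comes to 10.9 kcal/mol above the minimum at the reactant end of the path, in electronic energy at B3LYP-D3(BJ)/def2-SVP in the gas phase. Beside it stands a barrier that comes to 17.2 kcal/mol above the minimum at the reactant end of the path, in electronic energy at ωB97M-V/def2-TZVP//B3LYP-D3(BJ)/def2-SVP in the gas phase.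

The path runs in one stage. Do H9-C9 and H9-O2 change together, or one after the other? Along the path H9-C9 and H9-O2 change together. And where do these two bonds stand at the transition state? At the transition state, H9-C9 and H9-O2 are about equally far along. Is the transition state early, central or late, judged by its bonds? Judged by how far the bond changes have come at the transition state, 45% on average (under 40% early, over 60% late), the transition state is central; the per cent of the stretch says where it lies on the way, which is another measure. At what stage of the stretch has each drawn bond made its change? H9-C9 has made half of its change by 35% of the stretch of the path in which the bonds change, and H9-O2 has made half of its change by 35% of that stretch. C5-N1 has made half of its change by 43% of that stretch.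

Next, read H9-O2, H9-C9 and C5-N1 again. 97% of the way along the stretch of the path in which the bonds change, the electronic energy at B3LYP-D3(BJ)/def2-SVP in the gas phase lies 4.6 kcal/mol below the minimum at the reactant end of the path; H9-O2 measures 0.98 Å (bond order 0.81), H9-C9 measures 2.06 Å (0.05), C5-N1 measures 2.50 Å (0.09). At 97% of that stretch the path is not yet at its end: the energy there lies 3.5 kcal/mol above the minimum at the product end of the path. The step has a -8.1 kcal/mol reaction energy between the minima at the two ends of the path, in electronic energy at B3LYP-D3(BJ)/def2-SVP in the gas phase.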